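A: The forecaster thought of a nitrogen shift on seeing `C/[CH:5]=[C:1](/O)[C:6](=[O:7])[NH:3]C` next to `C[NH:3][CH:5](C)[C:1](O)=[C:6]=[O:7]`. In the drawn structures N3-C6 breaks and N3-C5 forms. Nitrogen leaves the carbonyl carbon and ends on the carbon that bears the methyl group, and what remains of the amide is drawn as a ketene.

B: What did it make of the geometry in between?

A: The forecaster pictured N3 bonded in part to both carbons in a ring of four atoms. It reasoned that C1 would act as the hinge of that ring.

B: And the height of the climb?

A: The forecaster argued that a shift of this kind should suffer from a poor orbital match, so it expected an intrinsically high barrier. It thought the hydroxyl group on C1 and the methyl group on C5 would help only slightly.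

B: Where along the path did it put the saddle point?

A: The forecaster reasoned that giving up amide conjugation for a ketene should cost energy. It concluded that the transition state would therefore lie toward the product side.

B: And the two lengths?

A: The forecaster expected the new bond to be only slightly longer than the one being cut. It reasoned that the ketene carbon would release nitrogen readily once the carbonyl group began to cumulate.

B: Then the geometry. What does the calculation give for the ring?

A: The saddle point has the four-atom ring, and it shows N3-C5 at 1.95 Å and N3-C6 at 1.53 Å at the transition state. For reference, the calculation gives an N3-C6 distance of 1.36 Å at the reactant end of the path and an N3-C5 distance of 1.46 Å at the product end of the path.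

B: Is it a true saddle point, and what moves in it?

A: The calculation gives a single imaginary frequency of 663i cm-1. Within that mode, N3-C5 makes up 95% of the stretching of the two forming and breaking bonds in the imaginary mode.

B: How far have the bonds changed? Say what you count in.

A: On definitions, bond orders are Wiberg bond orders in the IAO basis and charges are IAO charges, at B3LYP-D3(BJ)/def2-SVP. The calculation gives a bond order of 0.52 for N3-C5 at the transition state and a bond order of 0.83 for N3-C6. In terms of progress, N3-C5 has made 51% of its change in bond order, and N3-C6 has made 33% of its change in bond order.

B: And the average of the two?

A: By the calculation, on average the two forming and breaking bonds stand at 42% of their change in bond order. It also gives a synchronicity of 0.78 at the transition state.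

B: Does the carbon skeleton take part?

A: The calculation finds a bond order of 1.21 for C1-C5 at the transition state and a bond order of 1.33 for C6-C1. As for the course of the path, along the path the bonds change in one stage.

B: Now the energy. State the convention.

A: Here energies are given in electronic energy at ωB97M-V/def2-TZVP//B3LYP-D3(BJ)/def2-SVP in the gas phase, unless something else is named, and a barrier is counted from the minimum at the reactant end of the path. The calculation gives a barrier of 66.1 kcal/mol in electronic energy above the minimum at the reactant end of the path at ωB97M-V/def2-TZVP//B3LYP-D3(BJ)/def2-SVP in the gas phase.

B: And the far end?

A: The calculation gives a reaction energy of 33.0 kcal/mol in electronic energy between the minima at the two ends of the path at ωB97M-V/def2-TZVP//B3LYP-D3(BJ)/def2-SVP in the gas phase.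

B: Item by item, then. The barrier?

A: On the barrier, the blind forecast of 55.0 kcal/mol for the barrier in electronic energy above the minimum at the reactant end of the path at ωB97M-V/def2-TZVP//B3LYP-D3(BJ)/def2-SVP in the gas phase came out 11.1 kcal/mol too low.

B: The position of the saddle point?

A: On the position, the blind forecast that the transition state would be late does not hold: the transition state is central.

B: The new bond?

A: On N3-C5, the blind forecast of 2.05 Å for N3-C5 at the transition state came out 0.10 Å too long, which counts as a hit.

B: And the amide bond?

A: On N3-C6, the forecast of 1.95 Å for N3-C6 came out 0.42 Å too long.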